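`COc1cc[c:5]([F:6])[c:7](-[c:2]2[cH:8]cc(COc3cccc([C@@H](CC(=O)O)C(F)(F)F)c3)c[c:9]2C(C)(C)[CH3:10])[cH:4]1` Compound P is read here from its carboxylic acid. A methylene links that acid to a stereogenic carbon bearing a trifluoromethyl group and a benzene ring. An ether bridge, oxygen and then methylene, leads from that ring to a central benzene ring, which carries a tert-butyl group at C9 and continues round to C2. The bond C2-C7 joins this central ring to a terminal benzene ring bearing a methoxy group and a fluorine.

`O=S1(=O)CC[C@@H:11]([n:19]2nc[cH:17][c:16]2-[c:15]2[c:13](Oc3cc(F)c(S(=O)(=O)Nc4ncns4)cc3F)ccc(Cl)[cH:18]2)C1` Compound Q is read from its thiadiazole ring. A sulfonamide nitrogen links that ring to a difluorinated benzene ring, and an ether oxygen leads on to C13 of a chlorinated benzene ring. The neighbouring ring atom C15 is bonded to C16 of a pyrazole ring, and the adjacent N19 of that ring carries C11 of a saturated cyclic sulfone.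

The step, each time, is a rotation about the bond between two aromatic rings, by way of the flat form. At the moving part, both drawings present a benzene ring on one side of the axis. The partner ring is a benzene ring in compound P and a pyrazole ring in compound Q, with a ring nitrogen beside the axis in the latter. Of the four atoms beside the axis of compound P, C5 bears a fluorine, C4 bears a hydrogen, C9 bears a branched alkyl carbon and C8 bears a hydrogen. Around C16-C15 of compound Q, C13 bears an ether oxygen, C18 bears a hydrogen, N19 bears a branched alkyl carbon and C17 bears a hydrogen. In the flat form of compound P C9 lines up with C4, and C8 with C5. In the flat form of compound Q N19 lines up with C18, and C17 with C13.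

Energies are electronic, for the gas phase, and a barrier counts from the starting minimum. No DFT was run here: OrbMol v2 is a neural network potential fitted to ωB97M-V/def2-TZVPD data; each barrier comes from one starting conformer only. One saddle point was located for each; other ways were not computed.

Compound P comes first. At the start the twist of one ring against the other of compound P is about 85°, at the saddle point 1°, at the end about 85°. The torsion C9-C2-C7-C5 of compound P measures 179° at the saddle point. H10···H4 of compound P closes to 1.95 Å at the saddle point. The nearest approach on the other side of compound P is H8···F6 at 1.86 Å. At the start the angle C2-C7-C5 of compound P is 121°, at the saddle point 125°, at the end 121°. C2-C7 of compound P reads 1.52 Å at the saddle point, against 1.49 Å at the start and 1.49 Å at the end. The path involves a climb of 20.2 kcal/mol to the saddle point for compound P. Start and end of compound P differ by 0.3 kcal/mol and count as level.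

The account of compound Q follows in the same order. At the start the twist of one ring against the other of compound Q is about 55°, at the saddle point 1°, at the end about 60°. H11···H18 of compound Q at 1.77 Å is the closest contact on its side at the saddle point. C11-N19 of compound Q turns as well on the way. The rotation here crosses a 12.4 kcal/mol barrier for compound Q. Counted from the start, the final form of compound Q is 3.0 kcal/mol higher.

From compound Q to compound P the barrier goes up by 7.8 kcal/mol. They differ far from the moving part too, and the numbers hold all of it.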